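At the reactant end of the path, before any bond has started to change, the molecule is `COC(=O)c1cnc(N=[N+]=[N-])s1`, and the step as drawn is `COC(=O)c1c[n:4][c:2]([N:1]=[N+:6]=[N-:5])s1>>COC(=O)c1c[n:4]2[c:2](s1)[n:1][n:6][n:5]2`. As drawn, from left to right, this step is an azide-tetrazole ring closure.

The reactant is one neutral molecule, and the step has no partner: every atom of the product is already present in it. Its core is a thiazole, a five-membered ring of one sulfur, one nitrogen and three carbons. C2 stands in that ring between the ring nitrogen N4 and the ring sulfur, and it bears the azide group through N1. The azide chain runs from N1 through N6 to N5. As drawn, N6 carries a formal positive charge and the terminal N5 a formal negative charge. N4 bears no substituent; its ring neighbours are C2 and a carbon that carries one hydrogen. That carbon is joined to the ring carbon bearing the methyl ester group, and this carbon is bonded to the ring sulfur. The ester group therefore stands two bonds from N4 and two bonds from C2, and no reacting atom carries it. The groups beside the reacting atoms are thus the ring sulfur on C2 and the hydrogen-bearing ring carbon on N4.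

In the step, the terminal atom of the azide chain is joined to the ring nitrogen: N4-N5 forms, and it is the one new bond of the drawing. No bond is drawn as breaking, no atom leaves and no hydrogen moves. C2 keeps its three neighbours, N1, N4 and the ring sulfur, while N4 gains a third neighbour in N5. C2-N1 gains double-bond character, and in a drawing with localised bonds N4-C2 drops to a single bond, as does N1-N6. The product, `COC(=O)c1cn2nnnc2s1`, is drawn without formal charges. It holds a second five-membered ring, a tetrazole, fused to the thiazole, and the two rings share one edge. The ester group stays on its ring carbon, and the ring sulfur stays bonded to the same two carbons.

Energies are electronic, at B3LYP-D3(BJ)/def2-SVP in the gas phase, counted from the minimum at the reactant end of the path; how far a bond has come means the share made of its change in Wiberg bond order between the path's two ends. The step has a barrier of 24.4 kcal/mol and a reaction energy of +7.6 kcal/mol. At the saddle point N4-N5 measures 1.93 Å (bond order 0.49). There the forming bond has come 41% of its way; in its class, 382 steps computed alike, the median is 36% and eight of ten lie between 23% and 39%: this step lies over the upper end of that span. These steps split at their median reaction energy, +0.9 kcal/mol: the half with the lower reaction energies has its saddle points at a median of 25%, the other half at 38%: in this class the bonds have come less far at the saddle points of the steps with the lower reaction energies; this step is of the half with the higher reaction energies. Beside two other classes computed alike, from the most downhill on, each with its median reaction energy and the median of how far the bonds have come at its saddle points: 274 steps of the kind a retro-Diels-Alder loss of dinitrogen from a 3,6-dihydropyridazine to a diene: -31.5 kcal/mol, 38%; 45 steps of the kind a 1,3-dipolar cycloaddition of an azimine to an alkene: -26.9 kcal/mol, 39%; this step's own class, 382 steps: +0.9 kcal/mol, 36%. A next step of this step's class has 13 points to allow for around the class's median: eight of ten or more of its steps keep within that; less far the lower that next step's reaction energy. At the more reliable ωB97M-V/def2-TZVP the median reaction energy for this step's class would be about -5 kcal/mol in place of +0.9 kcal/mol, so over half of the steps counted for it are downhill, not uphill.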